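Question: for the addition of `N[C:8](=[O:2])O` to `[H]/[N:9]=[C:5](\C)N` that gives `C[C@@]1(N)N[C@@](N)(O)O1`, how high is the barrier, and how does the number move when the level of theory is changed while the geometries are kept?

At the saddle point the reacting atoms C8, O2, C5 and N9 form a ring of four atoms, and all the bonds that change lie in this ring. The labelled reaction is `N[C:8](O)=[O:2].[H]/[N:9]=[C:5](\C)N>>C[C@:5]1(N)[O:2][C@:8](N)(O)[NH:9]1`. In `N[C:8](O)=[O:2]` the carbon C8 carries an amino group, a hydroxyl group and the doubly bonded oxygen O2. In `[H]/[N:9]=[C:5](\C)N` the carbon C5 carries a methyl group, an amino group and the doubly bonded nitrogen N9, which bears one hydrogen. Two bonds must be made. N9-C8 forms, and C5-O2 forms. Each of the two double bonds pays for this in the drawn structures: C8-O2 drops to a single bond, and C5-N9 drops to a single bond. The product holds both carbons with four single bonds each, and N9 keeps its hydrogen, so no hydrogen moves in this step.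

What is open is the height of the climb and its dependence on the level. For the energies a convention is needed: the level is B3LYP-D3(BJ)/def2-SVP in the gas phase and the energies are given in electronic energy, unless something else is named; a barrier is counted from the separated molecules. The saddle point and the minima on both sides were optimised at that level, and every other level is a single point on those geometries.

What does the geometry's own level give? The calculation gives a barrier of 42.2 kcal/mol in electronic energy above the separated molecules at B3LYP-D3(BJ)/def2-SVP in the gas phase.

What does the same functional and basis set give when the dispersion term is left off? The calculation gives a barrier of 47.8 kcal/mol in electronic energy above the separated molecules at B3LYP/def2-SVP//B3LYP-D3(BJ)/def2-SVP in the gas phase. Against the geometry's own level, in electronic energy in the gas phase, the change from B3LYP-D3(BJ)/def2-SVP to B3LYP/def2-SVP//B3LYP-D3(BJ)/def2-SVP raises the barrier, counted from the separated molecules, by 5.6 kcal/mol.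

Next come the two levels with the other basis set. For the first of them the calculation gives a barrier of 45.6 kcal/mol in electronic energy above the separated molecules at M06-2X/def2-TZVP//B3LYP-D3(BJ)/def2-SVP in the gas phase. Here, in electronic energy in the gas phase, the change from B3LYP-D3(BJ)/def2-SVP to M06-2X/def2-TZVP//B3LYP-D3(BJ)/def2-SVP raises the barrier, counted from the separated molecules, by 3.4 kcal/mol.

For the remaining level the calculation gives a barrier of 43.3 kcal/mol in electronic energy above the separated molecules at ωB97M-V/def2-TZVP//B3LYP-D3(BJ)/def2-SVP in the gas phase. As for its shift, in electronic energy in the gas phase, the change from B3LYP-D3(BJ)/def2-SVP to ωB97M-V/def2-TZVP//B3LYP-D3(BJ)/def2-SVP raises the barrier, counted from the separated molecules, by 1.1 kcal/mol.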